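Start with the bonds that have to be made and broken in `C[C@H:8]1[CH2:5][C:7](Oc2ccccc2)=[N:9]1>>C/[CH:8]=[N:9]/[C:7](Oc1ccccc1)=[CH2:5]`. C5-C8 breaks, and it is the only link between two atoms that is lost; no new link between two atoms is made anywhere. C5-C7 rises to a double bond, N9-C8 rises to a double bond, and C7-N9 drops to a single bond. So the starting material is a four-membered ring of C5, C7, N9 and C8 with one double bond in it, and the product is an open chain of those same four atoms, in the order C5, C7, N9, C8, with two double bonds and the nitrogen inside the chain.

Now look at what hangs on these atoms. C7 bears the phenoxy group through its oxygen and keeps it in the product. C5 is a plain methylene in the ring and ends as the methylene end of the chain. C8 carries the methyl group and one hydrogen, and it is the stereocentre of the ring as drawn. In the product C8 is the carbon of an imine unit with the same two substituents, so the stereocentre is gone, and the drawing puts the methyl group and C7 on opposite sides of N9-C8. Every hydrogen stays on its carbon and nothing leaves, so starting material and product are isomers.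

Anyone pushing arrows can draw the change as one loop round the ring: the electron pair of C5-C8 ends between C5 and C7, and the second pair of the ring's double bond ends between N9 and C8. How high is the climb to open this ring?

No structure was relaxed in a solvent: each number there rests on single points at the gas-phase geometries and is set against the gas phase; energies are electronic, at B3LYP-D3(BJ)/def2-SVP, the barrier counted from the minimum at the reactant end of the path; 0.5 kcal/mol or less counts as about the same. The calculation gives this ring opening a barrier of 33.8 kcal/mol in the gas phase. The phenoxy group stays on C7 on both sides of the step. Acetonitrile raises the barrier by 0.1 kcal/mol in the conductor-like model and raises it by 0.8 kcal/mol in SMD: the first counts as about the same as in the gas phase. The methyl group likewise stays on C8 on both sides of the step. Toluene leaves the barrier unchanged to the tenth of a kcal/mol in the conductor-like model and raises it by 0.8 kcal/mol in SMD: the first counts as about the same as in the gas phase. In the conductor-like model the barrier comes out about the same in acetonitrile and in toluene: 0.1 kcal/mol apart. Charges are IAO charges. The labelled atoms are the ring carbons C5, C7 and C8 and the ring nitrogen N9 as drawn: at them C5-C8 breaks, C5-C7 and N9-C8 rise to double bonds, and C7-N9 drops to a single bond. Signs aside, the labelled atoms bear 0.11 e more charge at the transition state than at the reactant end of the path. Take 100 steps computed alike whose labelled atoms bear over 0.10 e more charge, signs aside, at the transition state: acetonitrile in the conductor-like model lowers the barrier in 64 of them, leaves it about the same in 20 and raises it in 16; this step is among the 20 with about the same barrier; in SMD acetonitrile raises this step's barrier.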